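How far along its path does the saddle point of `C[C@H:9]1[CH:3]=[C:8](c2ccc(F)cc2)[CH2:1][C:6](=O)[O:7]1>>C/[CH:9]=[CH:3]\[C:8](c1ccc(F)cc1)=[CH2:1].O=[C:6]=[O:7]` lie, and where does that place this step among the steps of its class?

C1-C6 breaks and C9-O7 breaks; C1-C8 rises to a double bond, C3-C9 rises to a double bond, O7-C6 rises to a double bond, and C8-C3 drops to a single bond. The reactant is `C[C@H]1C=C(c2ccc(F)cc2)CC(=O)O1`, and the products are `C=C(/C=C\C)c1ccc(F)cc1` and `O=C=O`. The step drawn here, read from left to right, is a retro-hetero-Diels-Alder loss of carbon dioxide from a 3,6-dihydro-2-pyranone to a diene.

The account starts with the reactant, atom by atom. Its six-membered ring runs C9, C3, C8, C1, C6, O7 and back to C9. C6 is the carbonyl carbon of a cyclic ester: it carries an oxygen outside the ring by a double bond, and it is joined by single bonds to the ring oxygen O7 and to C1. O7 links C6 to C9. C1 is a methylene group standing between the carbonyl carbon C6 and the alkene carbon C8. C8 and C3 are the two carbons of the one double bond in the ring. C8 bears a para-fluorophenyl group, and C3 bears a hydrogen. C9 is the stereocentre of the reactant: it bears a methyl group and a hydrogen, and it is bonded to O7 and C3.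

The products are read the same way. C1-C6 joins the methylene group to the carbonyl carbon, and C9-O7 joins the ring oxygen to the carbon with the methyl group. With these two bonds broken, the ring comes apart into two molecules. C6 leaves with O7 and with its other oxygen as carbon dioxide, in which each oxygen is double-bonded to C6. The carbons C1, C8, C3 and C9 stay linked in that order and make up the diene. C1 is now its terminal methylene end, and C8 is an inner diene carbon that still bears the para-fluorophenyl group. C3 is the other inner carbon, and C9 is the far terminus, with its methyl group and its hydrogen. C3-C9 is drawn as the Z double bond, with the methyl group and C8 on the same side.

Counted from the minimum at the reactant end of the path, the energies are electronic, at B3LYP-D3(BJ)/def2-SVP in the gas phase; how far a bond has come is measured by the share made of its change in Wiberg bond order from end to end of the path. The step has a barrier of 41.9 kcal/mol and a reaction energy of +1.0 kcal/mol. The saddle point in numbers: C1-C6 1.75 Å (bond order 0.64) and C9-O7 2.28 Å (bond order 0.22). On the mean the two breaking bonds have come 55% of their way at the saddle point; the 409 steps of its class computed alike show a median of 53%, eight of ten between 50% and 56%: this step lies at the upper edge of that span, within a point of its end. Halved at the median of their reaction energies, -0.4 kcal/mol, these steps show a median of 53% at the saddle points of the half with the lower reaction energies and of 54% in the other half: within a point of each other: in this class the two halves do not part; this step is of the half with the higher reaction energies. Beside two other classes computed alike, from the most downhill on, each with its median reaction energy and the median of how far the bonds have come at its saddle points: 67 steps of the kind a diimide reduction of an alkyne: -89.5 kcal/mol, 15%; 415 steps of the kind a 1,3-dipolar cycloaddition of a nitrone to an alkene: -20.9 kcal/mol, 39%; this step's own class, 409 steps: -0.4 kcal/mol, 53%. Of every 100 steps of this step's class 0 have the bond in C1-C6's place further along at the saddle point, 100 the one in C9-O7's place, and in 0 the two are level or no call can be made; in this step C9-O7 is the further along. A next step of this step's class has 3 points to allow for around the class's median: eight of ten or more of its steps keep within that.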